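`Br[C:2](=[CH2:3])[N-:5][N+:9]#[C:1]c1ccccc1>>Br[C:2]1=[N:5][N:9]=[C:1](c2ccccc2)[CH2:3]1`

`FC(F)[C:2](=[CH2:3])[N-:5][N+:9]#[C:1]c1ccccc1>>FC(F)[C:2]1=[N:5][N:9]=[C:1](c2ccccc2)[CH2:3]1`

The pair shown is made of two reactions of a single class: each time, from left to right as drawn, a 1,5-electrocyclisation of an N-vinyl nitrile imine.

One change between the two: C2 bears a bromine atom in the bromo member and a difluoromethyl group in the difluoromethyl member. Left-hand side, for both members: an open chain. A methylene end, C3, is double-bonded to C2; C2 is bonded to N5, which has the formal negative charge; N5 is bonded to N9, which has the formal positive charge; N9 is triple-bonded to C1, and C1 bears a phenyl ring. Right-hand side, for both members: a neutral five-membered ring. Going round it: C1, N9, N5, C2, C3.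

New on the right: C1-C3 forms, and that bond closes the ring. N5-C2 rises to a double bond. C2-C3 drops to a single bond. C1-N9 is drawn triple on the left and double on the right. Both formal charges are gone, and no pair of atoms loses its bond altogether.

Where the changed group sits: on C2 on both sides, directly on an atom whose bonds change, and next to C3, one end of the new bond. On the left C2 is a chain carbon, on the right a ring carbon.

Either member's reaction energy is a difference between the reactant and the product, each at its lowest located minimum: right-hand side less left-hand side; lower means more negative or less positive, and a lower member is named only where the two differ by more than 1.0 kcal/mol; the structures of reactants and products were optimised once, in the gas phase, and both media use them; what is compared throughout is the electronic reaction energy at B3LYP-D3(BJ)/def2-SVP.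

Taken in the gas phase, the reaction energy is -36.3 kcal/mol in the bromo member's case and -38.7 kcal/mol in the difluoromethyl member's; the difference comes to 2.4 kcal/mol, and the lower value belongs to the difluoromethyl member.

For the reaction energy in a conductor-like polarizable continuum model of toluene the calculation returns -38.3 kcal/mol for the bromo member and -40.3 kcal/mol for the difluoromethyl member; the difference comes to 2.0 kcal/mol, and the lower value belongs to the difluoromethyl member.

The difference, the difluoromethyl member's reaction energy less the bromo member's, is what a formal exchange would cost or give: the difluoromethyl member's reaction forwards together with the bromo member's backwards.

The shifts from the gas phase to the conductor-like model of toluene are -2.0 kcal/mol (the bromo member) and -1.6 kcal/mol (the difluoromethyl member): the difference goes from -2.4 kcal/mol to -2.0 kcal/mol, a change of 0.4 kcal/mol.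

For 86 counted pairs from 59 reactions of the class, this change of medium shifts a reaction energy by 1.7 kcal/mol and the difference within a pair by 0.3 kcal/mol, median sizes; in eight pairs out of ten the difference changes by at most 0.5 kcal/mol; a lower member can be named in the gas phase in 54 pairs: in the conductor-like model of toluene the same member is lower in 49, the other in none, and the call is too close in 5; this pair was itself counted for the class.

Given a further pair from this class, the difference in the gas phase serves as the estimate in the conductor-like model of toluene, to within 0.5 kcal/mol eight times out of ten; of the 54 ranked pairs the ranking survives in 49; single reaction energies are shifted at least twice as much, 1.7 kcal/mol against 0.3 kcal/mol in the median; the accuracy of the continuum model is not what these counts test.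

For this pair the rule is off by 0.4 kcal/mol, a miss within the 0.5 kcal/mol that covers eight pairs in ten; the difluoromethyl member stays the lower member, in the gas phase and in the conductor-like model of toluene.

How often such an estimate holds was counted on some computed cases of the class; for further cases it may hold less often.

The gas-phase reaction energies are better taken from ωB97M-V/def2-TZVP, which on the same geometries gives -48.9 kcal/mol for the bromo member and -50.5 kcal/mol for the difluoromethyl member.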